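Bonds to track in `COC(=O)c1ccc([C@:9]2(C(F)(F)F)[CH2:7][C:3](=O)[O:2]2)cc1>>COC(=O)c1ccc([C:9](C(F)(F)F)=[O:2])cc1.O=[C:3]=[CH2:7]`: C7-C9 breaks and O2-C3 breaks. The step drawn here, read from left to right, is a [2+2] cycloreversion of a beta-lactone to a ketene and a carbonyl compound.

Left side first: one molecule, carrying a four-membered ring made of one oxygen and three carbons. Ring bonds by label: O2-C3, C7-C3, C7-C9 and C9-O2. C3 is the lactone carbonyl carbon, with a second oxygen outside the ring double-bonded to it. C7 is a methylene carbon with two hydrogens. C9 has two substituents outside the ring: a trifluoromethyl group and a benzene ring, and that benzene ring has a methyl ester group para to C9. C9 is also the stereocentre of the reactant, drawn with one definite configuration.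

Each of the two breaking bonds joins an atom of one product to an atom of the other. Nothing bonds here that was apart on the left; the remaining changes are in bonds already present.

Right side: two molecules. One is an aryl trifluoromethyl ketone, with C9 as its carbonyl carbon and O2 as its carbonyl oxygen. C9-O2 rises to a double bond. C9 now stands between the trifluoromethyl group and the ester-bearing benzene ring, and this molecule has no stereocentre as drawn. The other molecule is ketene itself, built from C3 and C7. C7-C3 rises to a double bond, C3 bears the oxygen that was outside the ring, and C7 is the methylene end.

One set of geometries, optimised at B3LYP-D3(BJ)/def2-SVP, serves both levels; electronic energies in the gas phase are used throughout; each reaction energy is taken between the separate, relaxed molecules of the two sides. For this step the calculation gives a reaction energy of 31.3 kcal/mol at B3LYP-D3(BJ)/def2-SVP and of 24.4 kcal/mol at B3LYP-D3(BJ)/def2-TZVP, a shift of -6.9 kcal/mol. Within the class, over 167 counted steps, the shift has a median of -5.9 kcal/mol, eight of ten from -7.3 kcal/mol to -5.4 kcal/mol; this step is among those counted and lies inside that span. For a further step in this class, the class's rule gives its reaction energy at B3LYP-D3(BJ)/def2-TZVP as the one at B3LYP-D3(BJ)/def2-SVP less 5.9 kcal/mol, allowing 1.4 kcal/mol, that span's farthest reach from its median; that margin is on the change of level alone. For this step the rule yields 31.3 kcal/mol less 5.9 kcal/mol, that is 25.4 kcal/mol; at B3LYP-D3(BJ)/def2-TZVP the calculation gives 24.4 kcal/mol; 1.0 kcal/mol apart, inside the margin. On the same geometries the more reliable ωB97M-V/def2-TZVP gives this step a reaction energy of +32.6 kcal/mol.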